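Which bonds have to be made and broken in `O=C1CC[N+:4](=[CH2:6])[N-:8]1.COC[CH:2]=[CH2:9]>>COC[C@@H:2]1[N:8]2C(=O)CC[N:4]2[CH2:6][CH2:9]1`, and what sits at the reacting atoms? The step drawn here, read from left to right, is a 1,3-dipolar cycloaddition of an azomethine imine to an alkene. C6-C9 and N8-C2 are the two bonds to be made. No bond is broken outright: C6-N4 drops to a single bond, and C9-C2 drops to a single bond. The first reactant is a five-membered ring of two adjacent nitrogens, two methylene groups and a carbonyl carbon. N4 bears the positive formal charge and, outside the ring, the methylene carbon C6. N8 bears the negative formal charge and is bonded to the carbonyl carbon. The second reactant is an alkene with an ether side chain: C9 is its unsubstituted methylene end, and C2 carries one hydrogen and the methoxymethyl group. The product is a neutral bicycle of two five-membered rings that share both nitrogens. Its new ring runs through N4, C6, C9, C2 and N8. C6 and C9 are methylene carbons there, and N8 is the amide nitrogen of the carbonyl group. N4 carries no formal charge and has bonds to two carbons and to N8. C2 is a stereocentre, drawn with one configuration. Reaction energies are differences between the separate, relaxed molecules of the two sides; all energies are electronic energies in the gas phase; the geometries come from B3LYP-D3(BJ)/def2-SVP and stay the same at both levels. For this step the calculation gives a reaction energy of -39.3 kcal/mol at B3LYP/def2-SVP and of -47.5 kcal/mol at B3LYP-D3(BJ)/def2-SVP: a shift of -8.2 kcal/mol. Over 238 counted steps of this class, the same change of level shifts the reaction energy by -8.8 kcal/mol in the median, by -10.7 kcal/mol to -7.3 kcal/mol in eight of ten; this step, one of those counted, lies inside that span. For a further step in this class, the reaction energy at B3LYP-D3(BJ)/def2-SVP is estimated as the one at B3LYP/def2-SVP less 8.8 kcal/mol; the margin is 1.9 kcal/mol (how far the span above reaches from its median); what the margin covers is the shift's spread among the counted steps, not the error of either level. On this step: -39.3 kcal/mol less 8.8 kcal/mol gives -48.1 kcal/mol; the calculation at B3LYP-D3(BJ)/def2-SVP has -47.5 kcal/mol, 0.6 kcal/mol away, inside the margin.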